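`[CH3:1][OH:5].COc1cccc(C[CH:4]=[O:7])c1>>[CH2:1]=[O:5].COc1cccc(C[CH2:4][OH:7])c1` and `[CH3:1][OH:5].FC[CH:4]=[O:7]>>[CH2:1]=[O:5].FC[CH2:4][OH:7]`. The pair shown is made of two reactions of a single class: from left to right as drawn, an uncatalysed transfer of two hydrogens from an alcohol to a carbonyl group each time.

The single change between the two structures is one group: the 3-methoxyphenyl member carries a 3-methoxyphenyl ring where the fluoro member carries a fluorine atom. On the left-hand side of each reaction stand methanol, with C1 bonded to O5 and H1 and with O5 bonded to H5, and an aldehyde, whose carbonyl group is C4 doubly bonded to O7. On the right-hand side stand formaldehyde, with C1 and O5, and a primary alcohol, which holds C4, O7, H1 and H5. Two bonds are new in both reactions: H1-C4 forms at the carbon of the former carbonyl group, and H5-O7 forms at its oxygen. Two bonds are gone: H1-C1 breaks and O5-H5 breaks. C1-O5 rises to a double bond, and C4-O7 drops to a single bond. The changed group is bonded to a methylene carbon, and that methylene carbon is bonded to C4. In the aldehyde on the left and in the alcohol on the right alike, this one methylene carbon separates the group from C4.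

At neither level is a structure relaxed again: reactants and products stand as optimised at B3LYP-D3(BJ)/def2-SVP; for both members the reaction energy is taken between the separate, relaxed molecules of the two sides, right-hand side less left-hand side; neither the kind of energy nor the medium changes: each number is an electronic reaction energy in the gas phase; lower means further towards the negative; at 1.0 kcal/mol or less apart, two reaction energies are too close to call. Taken at B3LYP/def2-SVP, the reaction energy is 3.9 kcal/mol in the 3-methoxyphenyl member's case and 0.5 kcal/mol in the fluoro member's, so that the fluoro member lies 3.4 kcal/mol lower. At B3LYP-D3(BJ)/def2-SVP, 3.0 kcal/mol is computed as the reaction energy of the 3-methoxyphenyl member, 0.1 kcal/mol as that of the fluoro member; the difference comes to 2.9 kcal/mol, and the lower value belongs to the fluoro member. On paper, the fluoro member's reaction forwards and the 3-methoxyphenyl member's backwards add up to an exchange, whose energy is the fluoro member's reaction energy less the 3-methoxyphenyl member's. Between B3LYP/def2-SVP and B3LYP-D3(BJ)/def2-SVP the shifts in reaction energy are -0.9 kcal/mol for the 3-methoxyphenyl member, -0.4 kcal/mol for the fluoro member; the difference between the two changes by 0.5 kcal/mol, from -3.4 kcal/mol to -2.9 kcal/mol. For 249 pairs from 225 reactions of the class, a reaction energy shifts by 0.6 kcal/mol in the median, a difference by 0.2 kcal/mol (sizes only); eight in ten differences change by 0.4 kcal/mol at most; ranking is possible at B3LYP/def2-SVP for 162 pairs: at B3LYP-D3(BJ)/def2-SVP the ranking comes out the same in 152, opposite in none, too close to call in 10; that count includes this pair. For a pair of the class that was not counted, take the difference as it stands at B3LYP/def2-SVP and use that value at B3LYP-D3(BJ)/def2-SVP: eight pairs out of ten stay within 0.4 kcal/mol; in 152 of the 162 ranked pairs the lower member stays the same; the 0.2 kcal/mol of a difference compares with 0.6 kcal/mol for a reaction energy on its own: at least double; the counts compare one setting with the other and give no verdict on either level. For this pair the rule is off by 0.5 kcal/mol, a miss outside the 0.4 kcal/mol that covers eight pairs in ten; at B3LYP/def2-SVP as at B3LYP-D3(BJ)/def2-SVP, the lower reaction energy belongs to the fluoro member.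

How often such an estimate holds was counted on some computed cases of the class; for further cases it may hold less often.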